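How do I read this step from its structures, and how far apart do its two barriers stand?

Start with the drawing, `C[CH:2]=[CH2:3].NN(N)[CH:4]=O>>C[CH2:2][CH2:3][C:4](=O)N(N)N`, and with what sits at the reacting atoms. One molecule is propene: C2 carries a methyl group and one hydrogen, and C3, the end of the double bond, carries two hydrogens. The other is a formyl compound: C4 carries the oxygen of a carbonyl group, the hydrogen H4 and a nitrogen, and that nitrogen bears two amino groups.

In this step a carbon-carbon bond forms, a carbon-hydrogen bond forms, a carbon-hydrogen bond breaks and a carbon-carbon double bond becomes a single bond; the steps of its class, steps that start from two molecules, taken from a public data set and computed anew, all share this pattern of bonds between the same elements. For the class it counts which bonds change and which of them share an atom, nothing else in the molecules; no member has more than 10 non-hydrogen atoms.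

Now put labels on those changes. The one bond that breaks is C4-H4, the bond between the formyl carbon and its hydrogen. Of the two new bonds, C3-C4 joins the end carbon of the alkene to the formyl carbon, and C2-H4 joins the hydrogen to the inner alkene carbon, the one with the methyl group. C3-C2 drops to a single bond. H4 is the only hydrogen that changes its partner. At the saddle point the reacting atoms C2, C3, C4 and H4 form a ring of four atoms.

The two molecules have become one. C4 now bears C3 where it bore H4, C3 bears C4 and two hydrogens, and C2 bears two hydrogens, giving a straight chain of four carbons that ends in the carbonyl carbon C4.

One level throughout, B3LYP-D3(BJ)/def2-SVP, geometries and harmonic frequencies included; 298.15 K, ideal gases at 1 atm each; in this class two molecules meet at the saddle point; each barrier is taken from the separated molecules. A Gibbs free energy of activation adds to the electronic barrier the changes in zero-point energy, thermal enthalpy and, times minus the temperature, entropy. +13.2 kcal/mol: that is the correction of this step, whose barrier is 64.2 kcal/mol in electronic energy and 77.4 kcal/mol in free energy. By itself the entropy term is +14.2 kcal/mol: two molecules that moved freely are one unit at the saddle point, and that motion is now vibration. Counted over 72 of the class's steps, the correction has a median of +12.5 kcal/mol; the middle four fifths reach from +10.0 kcal/mol to +14.5 kcal/mol; the step told here lies inside that range. On a further step of the class add 12.5 kcal/mol to the electronic barrier and keep a margin of 2.5 kcal/mol: that held in at least four of five counted steps. 64.2 kcal/mol plus 12.5 kcal/mol makes 76.7 kcal/mol; computed: 77.4 kcal/mol; the gap, 0.7 kcal/mol, lies inside the margin.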